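Notes to self on the ring opening of `C[C-:3]1[N:9](O)[C:5](=O)[N+:1]1=[CH2:8]`. Bookkeeping by label: C5-C3 forms, C3-N1 breaks, C5-N9 breaks. As drawn, C3-N9 rises to a double bond. The whole step is `C[C-:3]1[N:9](O)[C:5](=O)[N+:1]1=[CH2:8]>>C/[C:3]([C:5](=O)[N:1]=[CH2:8])=[N:9]\O`.

Reading the reactant as drawn: a four-membered ring made of N1, C3, N9 and C5. N1 carries the formal positive charge and the exocyclic methylene C8; C3 carries the formal negative charge and a methyl group; N9 carries a hydroxyl group; C5 is the carbonyl carbon. C3 and C5 sit across the ring from each other and share no bond at the start. In the product `C/[C:3]([C:5](=O)[N:1]=[CH2:8])=[N:9]\O` the ring is gone. C5 is now attached to C3 on one side and still to N1 on the other, and N9 with its hydroxyl group hangs on C3 alone. The formal charges have vanished from the drawing.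

The saddle point and the minima on both sides of it were optimised at B3LYP-D3(BJ)/def2-SVP; the other levels are single points on those structures.

Questions I want answered for later. How high is the barrier at the level of the geometries? What do the other levels give for this same saddle point? What does each give for the reaction energy? By how much does each differ from the starting level?

Convention before any energy: what follows is electronic energy at B3LYP-D3(BJ)/def2-SVP in the gas phase wherever nothing else is named, with each barrier counted from the minimum at the reactant end of the path.

Barriers: the barrier in electronic energy above the minimum at the reactant end of the path in the gas phase, always with the saddle point and the minima on both sides as optimised at B3LYP-D3(BJ)/def2-SVP, comes to 37.7 kcal/mol at B3LYP-D3(BJ)/def2-SVP, 35.8 kcal/mol at M06-2X/def2-TZVP and 39.0 kcal/mol at ωB97M-V/def2-TZVP.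

Reaction energies, same order of levels. For the geometry's own level the calculation finds a -43.4 kcal/mol reaction energy in electronic energy between the minima at the two ends of the path at B3LYP-D3(BJ)/def2-SVP in the gas phase. Next comes a -46.6 kcal/mol reaction energy in electronic energy between the minima at the two ends of the path at M06-2X/def2-TZVP//B3LYP-D3(BJ)/def2-SVP in the gas phase. The third entry is a -48.0 kcal/mol reaction energy in electronic energy between the minima at the two ends of the path at ωB97M-V/def2-TZVP//B3LYP-D3(BJ)/def2-SVP in the gas phase.

Now the shifts in the barrier. Set against B3LYP-D3(BJ)/def2-SVP, M06-2X/def2-TZVP//B3LYP-D3(BJ)/def2-SVP lowers the barrier, counted from the minimum at the reactant end of the path, by 1.8 kcal/mol, both in electronic energy in the gas phase. Set against B3LYP-D3(BJ)/def2-SVP, ωB97M-V/def2-TZVP//B3LYP-D3(BJ)/def2-SVP raises the barrier, counted from the minimum at the reactant end of the path, by 1.4 kcal/mol, both in electronic energy in the gas phase.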